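In `Clc1ccc[n:1]c1` the reacting atom N1 is the nitrogen of a six-membered ring, and a chlorine stands on a ring carbon with one other ring carbon between it and N1. In `[CH2:3]1[O:5][O:9]1` the atoms O5 and O9 are joined to each other and each to the methylene carbon C3, which closes a three-membered ring. The reaction as drawn is `Clc1ccc[n:1]c1.[CH2:3]1[O:5][O:9]1>>Clc1ccc[n+:1]([O-:5])c1.[CH2:3]=[O:9]`. The step drawn here, read from left to right, is an oxidation of a pyridine at nitrogen to its N-oxide by a dioxirane. Of the three bonds that change at O5, N1-O5 forms while O5-O9 and O5-C3 break, and O9-C3 rises to a double bond.

From the structures one would expect the lone pair on N1 to attack O5 along the axis of O5-O9. The electrons of that bond should flow onto O9, which should be left on C3 with the makings of a carbon-oxygen double bond. The forecaster reasoned that the weak oxygen-oxygen bond and the three-membered ring would make the step strongly downhill. The forecaster concluded that the transition state should therefore come early. O5-O9 should change first, and O5-C3 should stay almost intact at that point and break only afterward. The forecaster pictured a path in two stages, with a second phase in which C3 releases O5. The chlorine should make N1 somewhat less nucleophilic than in the bare ring, and it should raise the barrier.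

For the energies that now enter, unless something else is named, an energy here is an electronic energy at B3LYP-D3(BJ)/def2-SVP in the gas phase and a barrier is counted from the complex of the two partners. For the bonds, the bond orders are of Wiberg's kind, in the IAO basis.

Where does the transition state lie? The transition state comes at 45% of the stretch of the path in which the bonds change. The atom to look at there is O5: 45% of the way along the stretch of the path in which the bonds change, the electronic energy at B3LYP-D3(BJ)/def2-SVP in the gas phase lies 18.4 kcal/mol above the complex of the two partners; N1-O5 measures 1.75 Å (bond order 0.53), O5-O9 measures 1.96 Å (0.43), O5-C3 measures 1.46 Å (0.82). The blind forecast that the transition state would be early holds: early or late is judged here by the bond orders: on average the three forming and breaking bonds have come 38% of their way at the transition state (early under 40%, late over 60%), which makes it early; the place on the way, in per cent of the stretch, is a second measure.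

How high is this saddle? The calculation puts it at a barrier of 27.0 kcal/mol at ωB97M-V/def2-TZVP//B3LYP-D3(BJ)/def2-SVP in the gas phase, in electronic energy, above the complex of the two partners. The profile of the path itself has a barrier of 18.4 kcal/mol at B3LYP-D3(BJ)/def2-SVP in the gas phase, in electronic energy, above the complex of the two partners. The blind forecast of 14.0 kcal/mol for the barrier in electronic energy above the complex of the two partners at B3LYP-D3(BJ)/def2-SVP in the gas phase turned out 4.4 kcal/mol too low.

In what order do the bonds at O5 change? The blind forecast that O5-O9 would change before O5-C3 along the path holds: along the path O5-C3 lags behind O5-O9. Bond by bond, O5-O9 is half changed at 40% of the stretch of the path in which the bonds change; N1-O5 is half changed at 51% of that stretch; O5-C3 is half changed at 68% of that stretch. As for the shape of the path, the blind forecast that the path would run in two stages does not hold: the path has a single stage.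

Then the bond to follow is O5-C3: 74% of the way along the stretch of the path in which the bonds change, the electronic energy at B3LYP-D3(BJ)/def2-SVP in the gas phase lies 1.4 kcal/mol below the complex of the two partners; N1-O5 measures 1.43 Å (bond order 1.04), O5-O9 measures 2.23 Å (0.11), O5-C3 measures 1.70 Å (0.43). The point at 74% of that stretch is not the path's end: its energy stands 34.0 kcal/mol above the minimum at the product end of the path. The calculation gives a reaction energy of -35.4 kcal/mol at B3LYP-D3(BJ)/def2-SVP in the gas phase, in electronic energy, between the minima at the two ends of the path.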